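`N#CC[Se:9]CC#N.C[C:6](=[O:4])[O:1][OH:5]`

The bonds that have to be made or broken are Se9-O5, H5-O4, O5-H5 and O5-O1, in `N#CC[Se:9]CC#N.C[C:6](=[O:4])[O:1][OH:5]>>N#CC[Se:9](CC#N)=[O:5].C[C:6]([OH:4])=[O:1]`. The step drawn here, read from left to right, is an oxidation of a selenide to the selenoxide by a peracid. Two molecules stand on the left. The selenide `N#CC[Se:9]CC#N` has its selenium, Se9, between two methylene carbons, and each of those carbons carries a cyano group. The peracid `C[C:6](=[O:4])[O:1][OH:5]` is peracetic acid: C6 carries a methyl group, a double bond to O4 and a single bond to O1, and O1 is joined to O5, which bears H5. On the right stand the selenoxide `N#CC[Se:9](=[O:5])CC#N` and acetic acid `C[C:6](=[O:1])[OH:4]`. In the selenoxide, Se9 is bonded to the two methylene carbons and to O5, and the bond to O5 is drawn double. Se9-O5 and H5-O4 are the new bonds. O5-O1 is lost, and O5 passes from O1 to Se9. O5-H5 breaks as well, and H5 passes from O5 to O4. The drawing changes at C6 too: C6-O4 drops to a single bond and O1-C6 rises to a double bond. In acetic acid, O4 is the hydroxyl oxygen and O1 the carbonyl oxygen. Reaction energies are differences between the separate, relaxed molecules of the two sides; both levels are run on one set of geometries, from B3LYP-D3(BJ)/def2-SVP; the comparison is of electronic energies in the gas phase. For this step the calculation gives a reaction energy of -21.7 kcal/mol at B3LYP/def2-SVP and of -22.8 kcal/mol at B3LYP-D3(BJ)/def2-SVP: the reaction energy shifts by -1.1 kcal/mol. For this class (47 counted steps), the shift has its median at -1.1 kcal/mol; -1.8 kcal/mol to -0.9 kcal/mol holds eight of ten; this step is among those counted and lies inside that span. As to a further step of the class, its reaction energy at B3LYP/def2-SVP less 1.1 kcal/mol stands for the one at B3LYP-D3(BJ)/def2-SVP, with a margin of 0.7 kcal/mol, that span's farthest reach from its median; the margin tells how well the one level can stand in for the other in this class, not how accurate either is; the margin, 0.7 kcal/mol, is more than half of the median's 1.1 kcal/mol: the rule tells which way the reaction energy shifts rather than by how much. Worked on this step, -21.7 kcal/mol less 1.1 kcal/mol makes -22.8 kcal/mol: the value at B3LYP-D3(BJ)/def2-SVP, to the tenth; taken over unchanged, the value at B3LYP/def2-SVP would lie 1.1 kcal/mol from the one at B3LYP-D3(BJ)/def2-SVP.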